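In `C1COC([C:7](=[CH2:9])/[CH:6]=[CH:4]\[CH3:2])O1>>C1COC(/[C:7]([CH3:9])=[CH:6]/[CH:4]=[CH2:2])O1`, the bond to be made is H2-C9 and the bond to be broken is H2-C2. The step drawn here, read from left to right, is a [1,5]-sigmatropic hydrogen shift.

What is the reactant? It is a conjugated diene, `[CH2:9]=[C:7](/[CH:6]=[CH:4]\[CH3:2])C1OCCO1`, with a methyl group at one end of its carbon chain. The five carbons C2, C4, C6, C7 and C9 form an open chain. C2 is the methyl carbon and carries H2 and two other hydrogens. C4 and C6 each bear one hydrogen and share a double bond. C7 and C9 share the other double bond, with C9 as a methylene end. C2 and C7 stand cis across the C4-C6 double bond.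

What sits on the chain besides hydrogen? C7 carries a five-membered ring of two oxygens and three carbons, attached through the ring carbon that bears both oxygens. That ring carbon has no label, and no bond of the ring changes.

What becomes of the bonds between the chain carbons? C2-C4 rises to a double bond, and C4-C6 drops to a single bond. C6-C7 rises to a double bond, and C7-C9 drops to a single bond.

What is new in the product? In `[CH2:2]=[CH:4]/[CH:6]=[C:7](\[CH3:9])C1OCCO1`, C2 is now a methylene end of a terminal double bond, and C9 is now a methyl group that carries the former H2. In the new C6-C7 double bond, C7 bears that methyl group and the ring, and C6 bears C4. Across it, C4 and C9 stand cis.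

Counted from the reactant at its lowest located minimum: electronic energies, gas phase, geometries from B3LYP-D3(BJ)/def2-SVP throughout. This step's barrier is 33.5 kcal/mol at B3LYP/def2-SVP and 33.3 kcal/mol at B3LYP-D3(BJ)/def2-SVP: it moves by -0.2 kcal/mol. Of its class 502 steps are computed alike: for them that move has a median of -1.2 kcal/mol, and eight of ten lie between -2.9 kcal/mol and +0.6 kcal/mol: this step lies inside that span. For a next step of this class computed alike: add the class's median to the barrier at B3LYP/def2-SVP and allow for 1.8 kcal/mol: so near the sum came to the barrier at B3LYP-D3(BJ)/def2-SVP in eight of ten or more of these steps. For this step too the sum came within the allowance: 32.3 kcal/mol, 1.0 kcal/mol from its barrier at B3LYP-D3(BJ)/def2-SVP.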